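`Fc1cc(F)cc([CH2:3][OH:8])c1.C/[CH:4]=[N:7]/C`

Let us begin with what sits on the reacting atoms. C3 carries O8, H3 and one further hydrogen, and it is attached to a benzene ring with two fluorines, each meta to it. O8 carries H8. On the other partner, C4 carries a methyl group and a hydrogen and is double-bonded to N7, and N7 carries a methyl group of its own. We write the whole change out: `Fc1cc(F)cc([CH2:3][OH:8])c1.C/[CH:4]=[N:7]/C>>Fc1cc(F)cc([CH:3]=[O:8])c1.C[CH2:4][NH:7]C`. As drawn, from left to right, this step is an uncatalysed transfer of two hydrogens from an alcohol to an imine. On our drawing, H3 leaves C3 for C4 and H8 leaves O8 for N7. So H3-C3 and O8-H8 break, H3-C4 and H8-N7 form, C3-O8 rises to a double bond and C4-N7 drops to a single bond.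

What should this cost? The forecaster reasoned that moving H3 from C3 to C4 would be the hard part. It reasoned that C4 would be only moderately electrophilic with no charge or Lewis acid to activate it. The forecaster expected the transition state to carry substantial charge separation across a ring of neutral atoms. The forecaster argued that the two fluorines should make C3 a poorer hydride donor and raise the barrier slightly.

And the balance between the two sides? The forecaster reasoned that saturating the carbon-nitrogen double bond would release somewhat more energy than dehydrogenating the alcohol would cost. It concluded that the net change would be mildly downhill.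

We need one convention for the board: unless something else is named, an energy here is an electronic energy at ωB97M-V/def2-TZVP on geometries from B3LYP-D3(BJ)/def2-SVP in the gas phase, and a barrier is counted from the separated molecules. For this saddle point the calculation finds a barrier in electronic energy above the separated molecules at ωB97M-V/def2-TZVP//B3LYP-D3(BJ)/def2-SVP in the gas phase that comes to 26.3 kcal/mol. The blind forecast of 33.0 kcal/mol for the barrier in electronic energy above the separated molecules at ωB97M-V/def2-TZVP//B3LYP-D3(BJ)/def2-SVP in the gas phase came out 6.7 kcal/mol too high.

Now we walk through the kinds of energy for that same saddle point. Zero-point energy comes first, as a barrier in electronic energy with zero-point energy above the separated molecules at ωB97M-V/def2-TZVP//B3LYP-D3(BJ)/def2-SVP in the gas phase that comes to 24.7 kcal/mol. Enthalpy is next, with a barrier in enthalpy above the separated molecules at ωB97M-V/def2-TZVP//B3LYP-D3(BJ)/def2-SVP in the gas phase that comes to 24.1 kcal/mol. Low modes after Grimme give us a barrier in free energy (low modes after Grimme, 1 atm) above the separated molecules at ωB97M-V/def2-TZVP//B3LYP-D3(BJ)/def2-SVP in the gas phase that comes to 37.9 kcal/mol. The standard state of a free energy is the reference concentration of the dissolved molecules at which that free energy is counted. With the molar reference we write a barrier in free energy (low modes after Grimme, 1 M) above the separated molecules at ωB97M-V/def2-TZVP//B3LYP-D3(BJ)/def2-SVP in the gas phase that comes to 36.0 kcal/mol.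

Now we keep the geometries and change the method. Side by side, the barrier in electronic energy above the separated molecules in the gas phase, always with the saddle point and the minima on both sides as optimised at B3LYP-D3(BJ)/def2-SVP, comes to 16.0 kcal/mol at B3LYP-D3(BJ)/def2-SVP, 23.8 kcal/mol at M06-2X/6-31G(d), 23.6 kcal/mol at ωB97X-D/6-311+G(d,p), 24.3 kcal/mol at ωB97X-D/def2-TZVP and 26.3 kcal/mol at ωB97M-V/def2-TZVP.

The continuum media come last. Going from the gas phase to a conductor-like polarizable continuum model of acetonitrile at B3LYP-D3(BJ)/def2-SVP, in electronic energy, raises the barrier, counted from the separated molecules, by 1.1 kcal/mol. Going from the gas phase to the SMD (solvation model based on density) continuum model of toluene at B3LYP-D3(BJ)/def2-SVP, in electronic energy, moves the barrier, counted from the separated molecules, by 0.4 kcal/mol, which counts as about the same.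

That leaves where the step leads. The path ends with a reaction energy in electronic energy between the minima at the two ends of the path at ωB97M-V/def2-TZVP//B3LYP-D3(BJ)/def2-SVP in the gas phase that comes to 2.2 kcal/mol. The separated molecules give a reaction energy in electronic energy between the separate, relaxed molecules of the two sides at ωB97M-V/def2-TZVP//B3LYP-D3(BJ)/def2-SVP in the gas phase that comes to -4.7 kcal/mol. On the overall balance, the blind forecast of -4.0 kcal/mol for the reaction energy in electronic energy between the separate, relaxed molecules of the two sides at ωB97M-V/def2-TZVP//B3LYP-D3(BJ)/def2-SVP in the gas phase came out 0.7 kcal/mol too high, which counts as a hit.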